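In `C/[N:4]=[N+:6](\C)[N-:9]C(=O)C(F)(F)F.C[Se][CH:2]=[CH2:3]>>C[Se][C@@H:2]1[N:4](C)[N:6](C)[N:9](C(=O)C(F)(F)F)[CH2:3]1`, which bonds have to be made and broken between the labelled atoms, and what barrier does the calculation give for this step?

The step drawn here, read from left to right, is a 1,3-dipolar cycloaddition of an azimine to an alkene.

Two bonds have to be made: N4-C2 and N9-C3. Nothing is cut apart in the drawing: N4-N6 drops to a single bond, and C2-C3 drops to a single bond. N6-N9 is drawn as a single bond on each side of the arrow.

Take the azimine first, `C/[N:4]=[N+:6](\C)[N-:9]C(=O)C(F)(F)F`. It is an open chain of three nitrogens, N4, N6 and N9. N4 carries a methyl group and is double-bonded to N6. N6 carries the second methyl group and the formal positive charge. N9 carries the formal negative charge and a trifluoroacetyl group, attached through its carbonyl carbon.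

The alkene, `[CH2:3]=[CH:2][Se]C`, is methyl vinyl selenide. C2 carries one hydrogen and the selenium atom, which bears a methyl group of its own. C3 is the methylene end, with two hydrogens.

The labels pair the ends of the two molecules. N4, the methyl-bearing end of the chain, bonds to C2, the carbon with selenium. N9, the acylated end, bonds to C3.

New in the product is a saturated ring of five atoms, three nitrogens and two carbons, with no formal charges left on it. C2 is now a stereocentre, bearing selenium, hydrogen, N4 and C3.

Counted from the separated molecules: electronic energies, gas phase, geometries from B3LYP-D3(BJ)/def2-SVP throughout. From M06-2X/def2-TZVP to ωB97M-V/def2-TZVP this step's barrier goes from 13.1 kcal/mol to 11.4 kcal/mol: by -1.7 kcal/mol. Of its class 162 steps are computed alike: for them that move has a median of -0.6 kcal/mol, and eight of ten lie between -1.4 kcal/mol and +0.2 kcal/mol: this step lies under the lower end of that span. The barrier at M06-2X/def2-TZVP with the class's median added came within 0.8 kcal/mol of the barrier at ωB97M-V/def2-TZVP in eight of ten or more of these steps: allow for as much on a next step of the class. For this step the sum is 12.5 kcal/mol and the barrier at ωB97M-V/def2-TZVP 11.4 kcal/mol: 1.1 kcal/mol apart, outside the allowance; without the median added the miss is 1.7 kcal/mol; this step is itself among the 162 steps counted.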